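Notes to self on this one. Structures first: `CC(=O)O[C:1]([CH:4]=[CH2:3])=[CH2:5].Clc1ccccc1[CH:7]=[O:6]>>CC(=O)O[C:1]1=[CH:4][CH2:3][O:6][C@H:7](c2ccccc2Cl)[CH2:5]1`. C1 carries the acetoxy group and stands between the methylene end C5 and C4, and C4 is bonded to the methylene end C3. On the other partner, C7 is the aldehyde carbon, O6 is its oxygen, and C7 also carries a hydrogen and a benzene ring with chlorine in the ortho position. Two bonds form: C5-C7 forms, and C3-O6 forms. C5-C1 drops to a single bond, C4-C3 drops to a single bond, C7-O6 drops to a single bond, and C1-C4 rises to a double bond. C1, C4, C3, O6, C7 and C5 make up the six-membered ring of the product, and the acetoxy group stays on C1.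

The step drawn here, read from left to right, is a hetero-Diels-Alder reaction of a diene with a heterodienophile.

At the saddle point the reacting atoms form a ring of six atoms, and the shape is exo. The saddle point and the minima on both sides were optimised at B3LYP-D3(BJ)/def2-SVP, and every other level here is a single point on those geometries. How high is the barrier? What is the reaction energy? And how far do both numbers differ from level to level?

The setting, unless another is named: electronic energy, B3LYP-D3(BJ)/def2-SVP, the gas phase, with a barrier measured from the separated molecules. The geometry's own level has a barrier of 18.4 kcal/mol in electronic energy above the separated molecules at B3LYP-D3(BJ)/def2-SVP in the gas phase. The overall step comes to a -26.0 kcal/mol reaction energy in electronic energy between the separate, relaxed molecules of the two sides at B3LYP-D3(BJ)/def2-SVP in the gas phase.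

Now the single points, one change at a time. With the dispersion term left out, the calculation has a barrier of 27.4 kcal/mol in electronic energy above the separated molecules at B3LYP/def2-SVP//B3LYP-D3(BJ)/def2-SVP in the gas phase. The overall step there comes to a -19.1 kcal/mol reaction energy in electronic energy between the separate, relaxed molecules of the two sides at B3LYP/def2-SVP//B3LYP-D3(BJ)/def2-SVP in the gas phase. At B3LYP-D3(BJ)/def2-SVP, in electronic energy, the D3(BJ) dispersion term lowers the barrier, counted from the separated molecules, by 9.0 kcal/mol.

Putting the dispersion term back and changing the basis set brings a barrier of 17.3 kcal/mol in electronic energy above the separated molecules at B3LYP-D3(BJ)/6-31G(d)//B3LYP-D3(BJ)/def2-SVP in the gas phase. For the overall step, that single point has a -25.7 kcal/mol reaction energy in electronic energy between the separate, relaxed molecules of the two sides at B3LYP-D3(BJ)/6-31G(d)//B3LYP-D3(BJ)/def2-SVP in the gas phase.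

Another functional on that same basis set gives a barrier of 20.5 kcal/mol in electronic energy above the separated molecules at M06-2X/6-31G(d)//B3LYP-D3(BJ)/def2-SVP in the gas phase. Its overall step comes to a -32.4 kcal/mol reaction energy in electronic energy between the separate, relaxed molecules of the two sides at M06-2X/6-31G(d)//B3LYP-D3(BJ)/def2-SVP in the gas phase. Set against B3LYP-D3(BJ)/def2-SVP, M06-2X/6-31G(d)//B3LYP-D3(BJ)/def2-SVP raises the barrier, counted from the separated molecules, by 2.1 kcal/mol; both barriers are in electronic energy in the gas phase.

Back on the basis set of the geometry's own level, a further functional gives a barrier of 22.1 kcal/mol in electronic energy above the separated molecules at ωB97X-D/def2-SVP//B3LYP-D3(BJ)/def2-SVP in the gas phase. The overall step there is a -31.9 kcal/mol reaction energy in electronic energy between the separate, relaxed molecules of the two sides at ωB97X-D/def2-SVP//B3LYP-D3(BJ)/def2-SVP in the gas phase. Set against B3LYP-D3(BJ)/def2-SVP, ωB97X-D/def2-SVP//B3LYP-D3(BJ)/def2-SVP raises the barrier, counted from the separated molecules, by 3.7 kcal/mol; both barriers are in electronic energy in the gas phase.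

The remaining level brings another functional and another basis set, with a barrier of 22.9 kcal/mol in electronic energy above the separated molecules at ωB97M-V/def2-TZVP//B3LYP-D3(BJ)/def2-SVP in the gas phase. Its overall step comes to a -27.7 kcal/mol reaction energy in electronic energy between the separate, relaxed molecules of the two sides at ωB97M-V/def2-TZVP//B3LYP-D3(BJ)/def2-SVP in the gas phase. Set against B3LYP-D3(BJ)/def2-SVP, ωB97M-V/def2-TZVP//B3LYP-D3(BJ)/def2-SVP raises the barrier, counted from the separated molecules, by 4.5 kcal/mol; both barriers are in electronic energy in the gas phase.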